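I start with the drawing: `C[CH2:7][C@@H:9](C)[C:5](C)(C)[O:3]N>>C[CH2:7][C:5](C)(C)[C@@H:9](C)[O:3]N`. C5 carries two methyl groups and O3. O3 carries the amino group. C9 sits next to C5 and carries one methyl group, one hydrogen and an ethyl group. That ethyl group is joined through its methylene carbon C7.

Now I commit to the bond list. C9-C7 breaks. C5-O3 breaks. C5-C7 forms. C9-O3 forms. So the ethyl group and the aminooxy group trade places between C5 and C9. The reacting atoms form a ring of four atoms at the transition state.

What should that cost? The forecaster reasoned that both groups must bridge the same pair of carbons at once. It reasoned that the plain alkyl groups and the aminooxy group would give no conjugating help. The forecaster judged the exchange to be roughly thermoneutral in bond strengths. It assumed no thermodynamic pull on the barrier. The forecaster expected the barrier to sit in the range of concerted four-center group exchanges.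

What about the geometry? The forecaster argued that a bridging oxygen should sit closer than a bridging alkyl carbon because of its smaller size. It expected the forming C9-O3 to be shorter than the breaking C9-C7 at the saddle point. It reasoned that the stretched carbon-carbon bond would have lost much of its order. It reasoned that the carbon-oxygen bond would have gained only a small fraction of its order. The forecaster concluded that C9-C7 would be further along than C9-O3.

Now the saddle point. The optimised structure has 2.23 Å for C5-C7 and 2.15 Å for C9-O3 and 2.19 Å for C9-C7 and 2.31 Å for C5-O3 at the transition state. The forecast of 2.10 Å for C9-O3 came out 0.05 Å too short, which counts as a hit. Then the carbon-carbon bond: the forecast of 2.20 Å for C9-C7 came out 0.01 Å too long, which counts as a hit. For scale, the reactant end has a C9-C7 distance of 1.54 Å at the reactant end of the path and a C5-O3 distance of 1.45 Å. The product end has a C5-C7 distance of 1.55 Å at the product end of the path and a C9-O3 distance of 1.43 Å.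

How far has each bond come? I need a yardstick for that: the bond orders are of Wiberg's kind, in the IAO basis and the charges are IAO charges, at B3LYP-D3(BJ)/def2-SVP. C9-C7 stands at 66% of its change in bond order at the transition state, and C9-O3 stands at 21% of its change in bond order. The blind forecast that C9-C7 would be further along than C9-O3 at the transition state holds: at the transition state, C9-C7 is further along than C9-O3. On the remaining pair, C5-O3 stands at 86% of its change in bond order at the transition state, and C5-C7 stands at 30% of its change in bond order. Along the path C5-C7 and C9-O3 change together. Along the path the bonds change in one stage, and the saddle point is central.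

Next I look at charge on O3 and C9. O3 carries -0.35 e on O3 at the reactant end of the path and -0.58 e on O3 at the transition state. C9 carries -0.10 e on C9 at the reactant end of the path and 0.07 e on C9 at the transition state.

Only now the height. Barriers are counted from the minimum at the reactant end of the path; unless something else is named they are given in electronic energy, in the gas phase, at ωB97M-V/def2-TZVP//B3LYP-D3(BJ)/def2-SVP. The calculation puts this step at a barrier of 99.5 kcal/mol in electronic energy above the minimum at the reactant end of the path at ωB97M-V/def2-TZVP//B3LYP-D3(BJ)/def2-SVP in the gas phase. The blind forecast of 58.0 kcal/mol for the barrier in electronic energy above the minimum at the reactant end of the path at ωB97M-V/def2-TZVP//B3LYP-D3(BJ)/def2-SVP in the gas phase came out 41.5 kcal/mol too low. Where does the step end? It ends at a reaction energy of 1.2 kcal/mol in electronic energy between the minima at the two ends of the path at ωB97M-V/def2-TZVP//B3LYP-D3(BJ)/def2-SVP in the gas phase.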